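I start from the drawing: `CC(C)/[CH:3]=[S+:9]/[O-:6].CNC(=O)[CH:5]=[CH2:4]>>CNC(=O)[C@@H:5]1[O:6][S:9][C@@H:3](C(C)C)[CH2:4]1`. C3 carries an isopropyl group and one hydrogen. C3 is double-bonded to S9. S9 wears a formal plus charge and holds O6, which wears a formal minus charge. So C3, S9 and O6 make a chain of three atoms. On the other partner, C4 is a bare methylene end. C5 is its neighbour across the double bond, and C5 carries the methylamide group. As drawn, from left to right, this step is a 1,3-dipolar cycloaddition of a sulfine (a thiocarbonyl oxide) to an alkene.

Now I name the changes. C3-C4 forms. O6-C5 forms. C3-S9 drops to a single bond. C4-C5 drops to a single bond. The product has a five-membered ring running C3, C4, C5, O6, S9. The isopropyl group stays on C3, and the amide group stays on C5.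

How high is the climb, and how far down does the step lead? I take up the forecaster's reasoning before any number. The forecaster reasoned that the amide group should lower the empty pi orbital of the alkene. It thought that this would make the alkene a good partner for the carbon end of the sulfine. It reasoned that this match should keep the barrier down. The forecaster argued that trading two pi bonds for two sigma bonds should release a lot of energy. It expected the weak sulfur-oxygen single bond in the new ring to give some of that back. It concluded that the step should be clearly downhill.

Now I fix the scale: the level is ωB97M-V/def2-TZVP//B3LYP-D3(BJ)/def2-SVP in the gas phase and the energies are given in electronic energy, unless something else is named; a barrier is counted from the separated molecules. The calculation lands on a barrier in electronic energy above the separated molecules at ωB97M-V/def2-TZVP//B3LYP-D3(BJ)/def2-SVP in the gas phase that comes to 14.9 kcal/mol. As for the height of the climb, the blind forecast of 18.0 kcal/mol for the barrier in electronic energy above the separated molecules at ωB97M-V/def2-TZVP//B3LYP-D3(BJ)/def2-SVP in the gas phase came out 3.1 kcal/mol too high.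

I commit to that saddle point and change only the kind of energy. Zero-point energy goes on next, and I have a barrier in electronic energy with zero-point energy above the separated molecules at ωB97M-V/def2-TZVP//B3LYP-D3(BJ)/def2-SVP in the gas phase that comes to 16.5 kcal/mol. Enthalpy gives a barrier in enthalpy above the separated molecules at ωB97M-V/def2-TZVP//B3LYP-D3(BJ)/def2-SVP in the gas phase that comes to 15.9 kcal/mol. Free energy comes after that, harmonic to begin with, and I land on a barrier in free energy (harmonic, 1 atm) above the separated molecules at ωB97M-V/def2-TZVP//B3LYP-D3(BJ)/def2-SVP in the gas phase that comes to 29.6 kcal/mol. The treatment of low modes after Grimme gives each vibration an entropy between that of a harmonic oscillator and that of a free rotor, the softer the vibration the closer to the rotor, while zero-point energy and enthalpy stay harmonic. That treatment brings a barrier in free energy (low modes after Grimme, 1 atm) above the separated molecules at ωB97M-V/def2-TZVP//B3LYP-D3(BJ)/def2-SVP in the gas phase that comes to 30.5 kcal/mol. The standard state is my last switch. Harmonic modes then give a barrier in free energy (harmonic, 1 M) above the separated molecules at ωB97M-V/def2-TZVP//B3LYP-D3(BJ)/def2-SVP in the gas phase that comes to 27.7 kcal/mol. Low modes after Grimme give a barrier in free energy (low modes after Grimme, 1 M) above the separated molecules at ωB97M-V/def2-TZVP//B3LYP-D3(BJ)/def2-SVP in the gas phase that comes to 28.6 kcal/mol.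

Last, I look at where the step leads. The path delivers a reaction energy of -30.2 kcal/mol in electronic energy between the minima at the two ends of the path at ωB97M-V/def2-TZVP//B3LYP-D3(BJ)/def2-SVP in the gas phase. The geometry method gives a reaction energy of -36.7 kcal/mol in electronic energy between the minima at the two ends of the path at B3LYP-D3(BJ)/def2-SVP in the gas phase. I also find a reaction energy of -39.3 kcal/mol in electronic energy between the separate, relaxed molecules of the two sides at ωB97M-V/def2-TZVP//B3LYP-D3(BJ)/def2-SVP in the gas phase. The blind forecast of -30.0 kcal/mol for the reaction energy in electronic energy between the separate, relaxed molecules of the two sides at ωB97M-V/def2-TZVP//B3LYP-D3(BJ)/def2-SVP in the gas phase came out 9.3 kcal/mol too high.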